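Bonds to make and break in `C[C:6]#[C:1]C.C[Si](C)(C)C[S:8][OH:5]>>C[Si](C)(C)C[S@:8](/[C:1](C)=[CH:6]/C)=[O:5]`: C6-H5 forms, C1-S8 forms, O5-H5 breaks. The step drawn here, read from left to right, is a syn addition of a sulfenic acid to an alkyne over five centres, giving the vinyl sulfoxide. Partner A is `C[C:6]#[C:1]C`, which bears C1 and C6, and partner B is `C[Si](C)(C)C[S:8][OH:5]`, which bears O5, S8 and H5. Each alkyne carbon of partner A carries a methyl group, and C1 and C6 are joined by a triple bond that is drawn double in the product. In partner B, S8 holds O5 and a methylene carbon bearing the trimethylsilyl group, and H5 sits on O5. So H5 moves from O5 to C6, S8 attaches to C1, and O5 stays on S8, with the O5-S8 bond going from single to double as drawn.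

Open questions: does all of this happen in one go, what does the saddle point look like, which partner gives electrons, what does bending each partner cost, and how high is the climb?

Bond orders are Wiberg bond orders in the IAO basis and charges are IAO charges, at B3LYP-D3(BJ)/def2-SVP. Along the path the bonds change in one stage, and along the path O5-H5 and C6-H5 change together. The optimised saddle point has a single imaginary frequency of 1053i cm-1 and lengths of 1.42 Å for C6-H5 and 2.40 Å for C1-S8 and 1.18 Å for O5-H5 at the transition state. What moves in the imaginary mode? Of the stretching of the three forming and breaking bonds in the imaginary mode, C6-H5 makes up 53%; of the stretching of the three forming and breaking bonds in the imaginary mode, C1-S8 makes up 1%; of the stretching of the three forming and breaking bonds in the imaginary mode, O5-H5 makes up 47%. How far has each bond come? C6-H5 has covered 40% of the way to its product bond order at the transition state, C1-S8 has covered 43% of the way to its product bond order, and O5-H5 has covered 41% of the way to its product bond order. On average the three forming and breaking bonds stand at 41% of their change in bond order, and this is a central transition state.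

Which partner gives electrons? Partner B has given up 0.11 e of charge at the transition state, and partner A has taken up 0.11 e of charge at the transition state. Atom by atom, the calculation sets 0.32 e on S8 at the reactant end of the path beside 0.59 e on S8 at the transition state. The same comparison gives -0.07 e on C6 at the reactant end of the path and -0.18 e on C6 at the transition state.

Barriers are counted from the separated molecules; unless something else is named they are given in electronic energy, in the gas phase, at ωB97X-D/def2-TZVP//B3LYP-D3(BJ)/def2-SVP. How high is the climb? One set of structures, the saddle point and the minima on both sides as optimised at B3LYP-D3(BJ)/def2-SVP, gives a barrier in electronic energy above the separated molecules in the gas phase of 9.3 kcal/mol at B3LYP-D3(BJ)/def2-SVP, 18.5 kcal/mol at M06-2X/6-311+G(d,p), 8.4 kcal/mol at PBE0-D3(BJ)/def2-TZVP, 17.8 kcal/mol at ωB97X-D/6-311+G(d,p) and 15.5 kcal/mol at ωB97X-D/def2-TZVP. What does it cost to bend each partner into shape? The electronic distortion energy of partner B at B3LYP-D3(BJ)/def2-SVP in the gas phase, 22.0 kcal/mol, is larger than that of partner A, 19.8 kcal/mol. The 19.8 kcal/mol of electronic energy to distort partner A, the 22.0 kcal/mol of electronic energy to distort partner B and the electronic interaction energy of -32.5 kcal/mol between them add up to the barrier of 9.3 kcal/mol in electronic energy above the separated molecules at B3LYP-D3(BJ)/def2-SVP in the gas phase. The step ends with a -30.3 kcal/mol reaction energy in electronic energy between the separate, relaxed molecules of the two sides at ωB97X-D/def2-TZVP//B3LYP-D3(BJ)/def2-SVP in the gas phase.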